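The acetoxy member is `CC(=O)O[C:9]1=[C:2](C#N)[C:5](=[O:1])[C:4](=[O:6])[O:10]1>>CC(=O)O[C:9]([C:2](C#N)=[C:5]=[O:1])=[O:10].[C-:4]#[O+:6]`, and the propyl member is `CCC[C:9]1=[C:2](C#N)[C:5](=[O:1])[C:4](=[O:6])[O:10]1>>CCC[C:9]([C:2](C#N)=[C:5]=[O:1])=[O:10].[C-:4]#[O+:6]`. One class holds both reactions shown: taken from left to right as drawn, either one is a loss of carbon monoxide from a furan-2,3-dione to an alpha-oxoketene.

The single change between the two structures is the group on C9: the acetoxy member carries an acetoxy group there, bound through an oxygen atom, and the propyl member carries a propyl group, bound through a methylene carbon. Each left-hand side is one molecule built on a five-membered ring. The atoms of that ring are C9, C2, C5, C4 and O10. Each right-hand side holds two molecules: carbon monoxide, made up of C4 and O6, and an open-chain ketene that contains C9, O10, C2, C5 and O1. In both members, O10-C4 and C4-C5 are gone on the right-hand side, and the ring is gone with them. No bond on the right-hand side joins two atoms that were unbonded on the left-hand side. C2-C9 drops to a single bond, O10-C9 rises to a double bond, C5-C2 rises to a double bond, and C4-O6 rises to a triple bond. On both sides the group stands on C9, an atom whose bonds change, as an end of C2-C9 and of O10-C9. The two bonds that break involve O10, C4 and C5, and C9 is bonded to O10.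

The four numbers rest on the structures optimised in the gas phase; reaction energies are ranked with their signs, the more negative being the lower, and not ranked at 1.0 kcal/mol or less apart; the four reaction energies are electronic energies, computed at B3LYP-D3(BJ)/def2-SVP; a reaction energy is, for both members, the difference between the separate, relaxed molecules of the two sides, left-hand side subtracted from right-hand side. For the reaction energy in the gas phase the calculation returns 14.3 kcal/mol for the acetoxy member and 23.2 kcal/mol for the propyl member; the difference comes to 8.9 kcal/mol, and the lower value belongs to the acetoxy member. Taken in a conductor-like polarizable continuum model of toluene, the reaction energy is 14.7 kcal/mol in the acetoxy member's case and 24.6 kcal/mol in the propyl member's; the acetoxy member's reaction energy is the lower of the two, by 9.9 kcal/mol. Subtracting the acetoxy member's reaction energy from the propyl member's gives the energy of a formal exchange: the propyl member's reaction forwards, the acetoxy member's backwards. Putting the conductor-like model of toluene in place of the gas phase shifts the acetoxy member's reaction energy by +0.4 kcal/mol and the propyl member's by +1.4 kcal/mol: the difference goes from +8.9 kcal/mol to +9.9 kcal/mol, a change of 1.0 kcal/mol. For 387 counted pairs from 281 reactions of the class, 0.2 kcal/mol is the median size of a difference's change, 1.0 kcal/mol that of a reaction energy's shift; in eight pairs out of ten the change is 0.5 kcal/mol or less; 227 pairs can be ranked in the gas phase, and in the conductor-like model of toluene the ranking is unchanged in 221, reversed in none and lost, as too close, in 6; the pairs counted for the class include this pair. If a further pair from the class is to be judged, no correction is applied: the difference in the gas phase is taken over in the conductor-like model of toluene, and eight times out of ten that misses by 0.5 kcal/mol or less; in 221 of the 227 ranked pairs the lower member stays the same; a difference changes by 0.2 kcal/mol in the median, a reaction energy on its own shifts by 1.0 kcal/mol: at least twice as much; agreement between the two settings is counted; the accuracy of the continuum model is a separate matter. This pair's own difference changes by 1.0 kcal/mol between the two settings, outside the rule's 0.5 kcal/mol; in the gas phase as in the conductor-like model of toluene, the lower reaction energy belongs to the acetoxy member.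

How often such an estimate holds was counted on some computed cases of the class; for further cases it may hold less often.

On the same geometries the more reliable ωB97M-V/def2-TZVP gives gas-phase reaction energies of +7.0 kcal/mol for the acetoxy member and +15.4 kcal/mol for the propyl member.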